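Take the bonds to be made and broken by their atom labels, in this reaction: `CCOC(=O)/[CH:4]=[CH:3]/[CH:5]=[CH:6]\[CH:1]=[CH2:9]>>CCOC(=O)[C@@H:4]1[CH2:9][CH:1]=[CH:6][CH:5]=[CH:3]1`. The step drawn here, read from left to right, is a 6 pi electrocyclic ring closure.

The left side is an open chain, an ethyl ester carrying a conjugated triene. Reading along the chain from the ester group, the carbonyl carbon is attached to C4, and C4 is double-bonded to C3. C3 is singly bonded to C5, C5 is double-bonded to C6, C6 is singly bonded to C1, and C1 is double-bonded to C9, the bare methylene end. C3 and C1 are drawn cis across the C5-C6 double bond, and the ester group and C5 are drawn trans across the C3-C4 double bond. The reacting ends of the chain are C4, which bears the ester group and one hydrogen, and C9, which bears two hydrogens and no other group. C3, C5, C6 and C1 each bear one hydrogen.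

One bond forms: C4-C9, the new sigma bond that closes the chain into a ring. No bond breaks outright, and the other five changes are changes of order. C3-C4 drops to a single bond, C5-C6 drops to a single bond, and C1-C9 drops to a single bond. C3-C5 rises to a double bond, and C1-C6 rises to a double bond.

The product is a cyclohexadiene, a new six-membered ring of carbon atoms. In it, C4 bears the ester group and one hydrogen as a new stereocentre, and C9 is a ring methylene.

Counted from the reactant at its lowest located minimum: electronic energies, gas phase, geometries from B3LYP-D3(BJ)/def2-SVP throughout. This step's barrier is 28.4 kcal/mol at B3LYP-D3(BJ)/def2-SVP and 30.2 kcal/mol at ωB97M-V/def2-TZVP: it moves by +1.8 kcal/mol. The class's own record, 171 steps computed alike: a median move of +1.8 kcal/mol, eight of ten from +1.0 kcal/mol to +3.1 kcal/mol: this step lies inside that span. Add the class's median to a barrier at B3LYP-D3(BJ)/def2-SVP: in eight of ten or more of these steps the sum lay within 1.3 kcal/mol of the barrier at ωB97M-V/def2-TZVP; on a next step of the class allow for as much. Tried on this step: 30.2 kcal/mol expected, 30.2 kcal/mol found at ωB97M-V/def2-TZVP: off by 0.0 kcal/mol, inside the allowance.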